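`c1ccc([C:9]#[N+:8][S-:5])cc1.COC(=O)CC[C:3]#[CH:4]>>COC(=O)CC[c:3]1[c:9](-c2ccccc2)[n:8][s:5][cH:4]1`

`c1ccc([C:9]#[N+:8][S-:5])cc1.C1COC(C[C:3]#[CH:4])O1>>c1ccc(-[c:9]2[n:8][s:5][cH:4][c:3]2CC2OCCO2)cc1`

Each of the two reactions drawn here, read from left to right, is a 1,3-dipolar cycloaddition of a nitrile sulfide to an alkyne.

Both reactions start from the same nitrile sulfide, an open chain of S5, N8 and C9 with a phenyl ring on C9, drawn with a negative formal charge on S5 and a positive one on N8. Its partner in both is a terminal alkyne: C4 bears the hydrogen, and C3 bears a methylene carbon that opens the side chain. In each reaction C9-C3 forms and S5-C4 forms; the drawing shows no bond breaking. C9-N8 and C3-C4, drawn as triple bonds in the reactants, stand as ring bonds in the products. The one group that is changed sits on the methylene carbon bound to C3. In the (methoxycarbonyl)methyl member that group is a second methylene carrying a methyl ester. In the 1,3-dioxolan-2-yl member it is a five-membered ring of three carbons and two oxygens, attached through the ring carbon that bears both oxygens. The changed group stands on no reacting atom but on an atom next to one: the methylene carbon lies between it and C3. Each product is an isothiazole, a five-membered ring of one sulfur, one nitrogen and three carbons. Its ring runs S5, N8, C9, C3, C4 and back to S5, with the phenyl ring on C9, the side chain on C3 and hydrogen on C4.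

Gaps of 1.0 kcal/mol or less are left uncalled; one set of geometries, from B3LYP-D3(BJ)/def2-SVP, serves both levels; all barriers here are electronic energies in the gas phase; a barrier means, for both members, the height above the separated molecules.

At B3LYP/def2-SVP the calculation gives 20.6 kcal/mol for the (methoxycarbonyl)methyl member and 16.7 kcal/mol for the 1,3-dioxolan-2-yl member; between the two lies a gap of 3.9 kcal/mol, the 1,3-dioxolan-2-yl member being the lower.

The (methoxycarbonyl)methyl member comes to a barrier of 7.3 kcal/mol at B3LYP-D3(BJ)/def2-SVP, the 1,3-dioxolan-2-yl member to one of 6.0 kcal/mol; the gap is 1.3 kcal/mol, and the lower barrier is the 1,3-dioxolan-2-yl member's.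

The barriers move by -13.3 kcal/mol for the (methoxycarbonyl)methyl member and by -10.7 kcal/mol for the 1,3-dioxolan-2-yl member between B3LYP/def2-SVP and B3LYP-D3(BJ)/def2-SVP; taken as the 1,3-dioxolan-2-yl member's barrier less the (methoxycarbonyl)methyl member's, the gap is -3.9 kcal/mol at B3LYP/def2-SVP and -1.3 kcal/mol at B3LYP-D3(BJ)/def2-SVP, a move of 2.6 kcal/mol.

Across 343 counted pairs of 273 reactions in this class, barriers move by 7.8 kcal/mol in the median, gaps by 0.3 kcal/mol, each taken without its sign; in eight of ten pairs the gap moves by 0.9 kcal/mol at most; 128 of the pairs have a gap that is called at B3LYP/def2-SVP: at B3LYP-D3(BJ)/def2-SVP the order is kept in 87 of these, turned round in 10 and too close to call in 31; the count takes in this pair too.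

Should a further pair of this class come up, the gap at B3LYP/def2-SVP carries over to B3LYP-D3(BJ)/def2-SVP as it is, within 0.9 kcal/mol in eight cases of ten; a single barrier is another matter: its median move, 7.8 kcal/mol, is at least twice the gap's, 0.3 kcal/mol; how true either level is lies outside these numbers.

For this pair the gap's move is 2.6 kcal/mol: beyond the 0.9 kcal/mol that covers eight cases of ten; the 1,3-dioxolan-2-yl member has the lower barrier at B3LYP/def2-SVP and at B3LYP-D3(BJ)/def2-SVP alike: the order holds.

How often such an estimate holds was counted on some computed cases of the class; for further cases it may hold less often.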